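Student: If a paper quotes a barrier for this formyl shift, how does that number depend on the level at which it was obtained?

Tutor: Let us begin with the molecule itself, `C/[C:1](=[N:6]/N)[C:5](C)(O)[CH:2]=O`. C5 is a carbon with four different neighbours: a methyl group, a hydroxyl group, the formyl carbon C2 and the carbon C1. C1 carries a methyl group of its own and is double-bonded to N6, and N6 bears an amino group. In the product, `C/[C:1]([N:6](N)[CH:2]=O)=[C:5](/C)O`, the formyl group sits on nitrogen. Reading one drawing against the other gives the bookkeeping. N6-C2 forms. C5-C2 breaks. C1-C5 rises to a double bond, and N6-C1 drops to a single bond. The formyl carbon thus leaves C5 and arrives at N6, with C1 lying between the two ends of its journey. At the saddle point the reacting atoms C1, C5, C2 and N6 form a ring of four atoms.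

The saddle point and the minima on both sides of it were optimised at B3LYP-D3(BJ)/def2-SVP, and every other level is a single point on those geometries. Two questions are open. How high is the barrier at each of these levels? And by how much does each differ from the geometry's own level?

Before any energy, the convention: what follows is electronic energy at B3LYP-D3(BJ)/def2-SVP in the gas phase wherever nothing else is named, with each barrier counted from the minimum at the reactant end of the path.

For the climb to that four-membered arrangement, with the saddle point and the minima on both sides kept as optimised at B3LYP-D3(BJ)/def2-SVP, the barrier in electronic energy above the minimum at the reactant end of the path in the gas phase comes to 53.3 kcal/mol at B3LYP-D3(BJ)/def2-SVP, 53.7 kcal/mol at B3LYP/def2-SVP, 57.9 kcal/mol at M06-2X/def2-TZVP and 59.4 kcal/mol at ωB97M-V/def2-TZVP.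

The reaction energies deserve a paragraph of their own. At the geometry's own level the step has a -10.8 kcal/mol reaction energy in electronic energy between the minima at the two ends of the path at B3LYP-D3(BJ)/def2-SVP in the gas phase. The calculation then gives a -11.5 kcal/mol reaction energy in electronic energy between the minima at the two ends of the path at B3LYP/def2-SVP//B3LYP-D3(BJ)/def2-SVP in the gas phase. Next in line stands a -9.9 kcal/mol reaction energy in electronic energy between the minima at the two ends of the path at M06-2X/def2-TZVP//B3LYP-D3(BJ)/def2-SVP in the gas phase. The fourth value is a -8.9 kcal/mol reaction energy in electronic energy between the minima at the two ends of the path at ωB97M-V/def2-TZVP//B3LYP-D3(BJ)/def2-SVP in the gas phase.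

Now the shifts against the geometry's own level, in the same order. As for the dispersion term, at B3LYP-D3(BJ)/def2-SVP, in electronic energy, the D3(BJ) dispersion term moves the barrier, counted from the minimum at the reactant end of the path, by 0.4 kcal/mol, which counts as about the same. Turning to the next level, set against B3LYP-D3(BJ)/def2-SVP, M06-2X/def2-TZVP//B3LYP-D3(BJ)/def2-SVP raises the barrier, counted from the minimum at the reactant end of the path, by 4.7 kcal/mol, both in electronic energy in the gas phase. Finally, set against B3LYP-D3(BJ)/def2-SVP, ωB97M-V/def2-TZVP//B3LYP-D3(BJ)/def2-SVP raises the barrier, counted from the minimum at the reactant end of the path, by 6.1 kcal/mol, both in electronic energy in the gas phase.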